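The bonds to watch in `CC(C)(C)[C@H:4]([CH:5]=[CH2:2])[N+:9](C)(C)[O-:8]>>CC(C)(C)/[CH:4]=[CH:5]\[CH2:2][O:8][N:9](C)C` are C2-O8 and C4-N9. C2-O8 forms and C4-N9 breaks. As drawn, from left to right, this step is a [2,3]-Meisenheimer rearrangement of an allylic amine oxide.

Read the reactant atom by atom. C4 carries a tert-butyl group, the nitrogen N9 and a vinyl group, in which C5 is double-bonded to the end carbon C2. N9 also holds two methyl groups and the oxygen O8. N9 has a formal positive charge and O8 a formal negative charge. In the product those charges are gone. The oxygen stays on the nitrogen and is now bound to the end carbon as well, so the dimethylamino group has moved from one end of the three-carbon chain to the other, with the oxygen as its link. The double bond has shifted along the chain too: C2-C5 drops to a single bond and C5-C4 rises to a double bond. C4 is a stereocentre in the reactant and is a plain alkene carbon in the product, where the alkene is drawn cis.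

For anyone planning to use this step, three things are open. How high is the barrier? How much does that figure move when the same structures are handed to other methods? And where does the step end up in energy once the product is reached?

What follows is electronic energy at ωB97M-V/def2-TZVP on geometries from B3LYP-D3(BJ)/def2-SVP in the gas phase, with each barrier counted from the reactant at its lowest located minimum, wherever nothing else is named. The climb to the saddle point comes to a barrier of 26.8 kcal/mol above the reactant at its lowest located minimum, in electronic energy at ωB97M-V/def2-TZVP//B3LYP-D3(BJ)/def2-SVP in the gas phase.

All the figures in the next lines belong to that one saddle point, and only the method changes. On the geometries optimised at B3LYP-D3(BJ)/def2-SVP, the saddle point's and those of the minima on both sides, the barrier in electronic energy above the reactant at its lowest located minimum in the gas phase comes to 16.2 kcal/mol at B3LYP-D3(BJ)/def2-SVP, 19.7 kcal/mol at PBE0-D3(BJ)/def2-SVP, 24.3 kcal/mol at ωB97X-D/6-311+G(d,p), 24.1 kcal/mol at ωB97X-D/def2-TZVP and 26.8 kcal/mol at ωB97M-V/def2-TZVP. Three of these entries can also be set against the method that made the geometries, one at a time. In electronic energy in the gas phase, the change from B3LYP-D3(BJ)/def2-SVP to PBE0-D3(BJ)/def2-SVP//B3LYP-D3(BJ)/def2-SVP raises the barrier, counted from the reactant at its lowest located minimum, by 3.5 kcal/mol. Likewise, in electronic energy in the gas phase, the change from B3LYP-D3(BJ)/def2-SVP to ωB97X-D/6-311+G(d,p)//B3LYP-D3(BJ)/def2-SVP raises the barrier, counted from the reactant at its lowest located minimum, by 8.1 kcal/mol. And in electronic energy in the gas phase, the change from B3LYP-D3(BJ)/def2-SVP to ωB97X-D/def2-TZVP//B3LYP-D3(BJ)/def2-SVP raises the barrier, counted from the reactant at its lowest located minimum, by 7.9 kcal/mol.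

That leaves the question of where the step leads. The step shows a reaction energy of -20.2 kcal/mol between the minima at the two ends of the path, in electronic energy at ωB97M-V/def2-TZVP//B3LYP-D3(BJ)/def2-SVP in the gas phase. The same path shows a reaction energy of -23.3 kcal/mol between the minima at the two ends of the path, in electronic energy at B3LYP-D3(BJ)/def2-SVP in the gas phase.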